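Two bonds have to be made in `COC[C:6](COC)=[S+:4][O-:5].FC(F)(F)[C:2]#[CH:9]>>COC[C:6]1(COC)[S:4][O:5][CH:9]=[C:2]1C(F)(F)F`: C6-C2 and O5-C9. No bond has to be broken outright: C6-S4 drops to a single bond, and C2-C9, a triple bond on the left, is drawn as a double bond on the right. S4-O5 is drawn single on both sides. As drawn, from left to right, this step is a 1,3-dipolar cycloaddition of a sulfine (a thiocarbonyl oxide) to an alkyne.

What can be read from the drawing alone? C6 carries two methoxymethyl groups and is doubly bonded to S4. S4 bears a formal positive charge and O5 a formal negative charge; the ring as drawn has neither. In the alkyne, C2 bears the trifluoromethyl group and C9 bears the hydrogen. C6 ends up joined to C2, and O5 to C9. The atoms C6, S4, O5, C9 and C2 are then linked in a closed chain, so the drawn product has a five-membered ring.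

That is all the drawing gives, and a sceptic needs terms before any claim. The level is B3LYP-D3(BJ)/def2-SVP in the gas phase and the energies are given in electronic energy, unless something else is named; a barrier is counted from the complex of the two partners. By bond order is meant the Wiberg bond order in the IAO basis, by charge the IAO charge.

Several things are open. How high is the climb? Where on the path does the transition state lie? Does the path stop anywhere between its two ends? And do the two new bonds change together or one after the other?

To judge any of this, the positions of the atoms have to be known. Take a point near the start of the stretch and look at the two gaps that have to close, between C6 and C2 and between O5 and C9. At 3% of the stretch of the path in which the bonds change the electronic energy at B3LYP-D3(BJ)/def2-SVP in the gas phase is 7.4 kcal/mol above the complex of the two partners, with C6-C2 at 2.77 Å (bond order 0.05), O5-C9 at 2.43 Å (0.09).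

Next comes the height of the saddle point, the number that every later question leans on. The climb comes out as a barrier of 14.5 kcal/mol in electronic energy above the complex of the two partners at B3LYP-D3(BJ)/def2-SVP in the gas phase. Beside it stands a barrier of 22.1 kcal/mol in electronic energy above the complex of the two partners at ωB97M-V/def2-TZVP//B3LYP-D3(BJ)/def2-SVP in the gas phase.

A height says nothing about position, so where does that saddle point sit? The transition state comes at 37% of the stretch of the path in which the bonds change. Judged by how far the bond changes have come, the transition state is early.

Does anything interrupt the path on its way across? The path runs in one stage.

That leaves the two new bonds, compared at the saddle point. At the transition state, O5-C9 and C6-C2 are about equally far along.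

A single geometry is one snapshot, and a sceptic asks for a second measure. Where along the stretch does each new bond reach the midpoint of its change? O5-C9 is half changed at 50% of the stretch of the path in which the bonds change; C6-C2 is half changed at 54% of that stretch.

What do the same two atom pairs look like at the closing edge of the stretch? At 100% of the stretch of the path in which the bonds change the electronic energy at B3LYP-D3(BJ)/def2-SVP in the gas phase is 43.1 kcal/mol below the complex of the two partners, with C6-C2 at 1.64 Å (bond order 0.93), O5-C9 at 1.37 Å (1.09). At 100% of that stretch the path is not yet at its end: the energy there lies 19.2 kcal/mol above the minimum at the product end of the path. The calculation gives a reaction energy of -62.3 kcal/mol in electronic energy between the minima at the two ends of the path at B3LYP-D3(BJ)/def2-SVP in the gas phase. The def2-SVP basis is too small for the bonds of oxidised sulfur. B3LYP-D3(BJ)/def2-SVP puts this step's reaction energy too low: on the same geometries ωB97M-V/def2-TZVP gives -53.4 kcal/mol.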